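Could you take me through this reaction, bond by bond, and tell me what its barrier comes to?

Gladly. Start with what sits at the reacting atoms as drawn: `C[C@@:6]1(c2c(F)c(F)c(F)c(F)c2F)[CH:5]=[CH:3][O:8]1>>C/[C:6](c1c(F)c(F)c(F)c(F)c1F)=[CH:5]/[CH:3]=[O:8]`.

As drawn, from left to right, this step is a four-electron ring opening of a 2H-oxete.

Look at the reactant on its own, `C[C@@:6]1(c2c(F)c(F)c(F)c(F)c2F)[CH:5]=[CH:3][O:8]1`. Its ring has four members: C6, C5, C3 and O8. Both substituents of interest stand on C6, a methyl group and a pentafluorophenyl group. C6 is the one saturated carbon of the ring, with four bonds that go to these two groups, to C5 and to O8, and the drawing fixes its configuration. C5 and C3 each carry one hydrogen, and the ring's double bond joins them. O8 stands between C3 and C6 and carries nothing else. The methyl group and the pentafluorophenyl group hold no labelled atom apart from their attachment to C6, and they stay on that carbon from left to right.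

Now go through the bonds. One bond breaks, O8-C6, and the ring is open. No new sigma bond forms anywhere; the other three changes are changes of order between atoms that were already joined. O8-C3 rises to a double bond, which gives the carbonyl group of an unsaturated aldehyde, `C/[C:6](=[CH:5]/[CH:3]=[O:8])c1c(F)c(F)c(F)c(F)c1F`. C5-C6 rises to a double bond, and C6 now bears the methyl group and the pentafluorophenyl group at one end of an open chain, with its stereocentre gone. C3-C5 drops to a single bond.

Counted from the reactant at its lowest located minimum; in this class one molecule passes through the saddle point; all at B3LYP-D3(BJ)/def2-SVP in the gas phase, the geometries and harmonic frequencies too.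

Vibrations keep half a quantum each even at absolute zero: the zero-point energy; its change on the way to the saddle point goes into the barrier.

In electronic energy 23.9 kcal/mol, with zero-point energy 22.0 kcal/mol: this reaction's correction comes to -1.9 kcal/mol.

In the 212 reactions counted for this class the median correction is -1.8 kcal/mol, four in five from -2.0 kcal/mol to -1.3 kcal/mol.

For a further reaction of the class: its electronic barrier less 1.8 kcal/mol, margin 0.5 kcal/mol: enough in at least four of five counted reactions.

For this reaction the median correction gives 22.1 kcal/mol, the computed barrier 22.0 kcal/mol: a gap of 0.1 kcal/mol, inside the margin.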